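`C[C:8]#[CH:7].C1CCC([S:6][OH:9])C1>>C[C:8](=[CH2:7])[S@:6](C1CCCC1)=[O:9]`

`C[C:8]#[CH:7].COc1ccc([S:6][OH:9])cc1>>COc1ccc([S@@:6]([C:8](C)=[CH2:7])=[O:9])cc1`

One class holds both reactions shown: taken from left to right as drawn, either one is a syn addition of a sulfenic acid to an alkyne over five centres, giving the vinyl sulfoxide.

One thing changes between the two drawings: the group on S6, a cyclopentyl ring in the cyclopentyl member and a 4-methoxyphenyl ring in the 4-methoxyphenyl member. The left-hand side of each reaction holds two molecules: the alkyne, with a hydrogen on C7 and a methyl group on C8, and the sulfenic acid, in which S6 carries the ring and O9, and O9 carries H9. The right-hand side holds one molecule, the vinyl sulfoxide. The bond changes are the same in both members. C7-H9 forms, and C8-S6 forms. O9-H9 breaks. C7-C8 is drawn triple on the left and double on the right, and the sulfur-oxygen bond is drawn single on the left and double on the right. The changed group sits directly on S6 on both sides, so it stands on an atom whose bonds change. On the right-hand side it is also next to C8, through S6. In the 4-methoxyphenyl member the methoxy group lies further off, on the ring carbon across from the one bonded to S6.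

Both reaction energies are defined alike: the difference between the separate, relaxed molecules of the two sides, with the left-hand side subtracted; structures are not part of the comparison: reactants and products are the gas-phase ones in both media; what is compared throughout is the electronic reaction energy at B3LYP-D3(BJ)/def2-SVP; which member has the lower, that is the more negative, reaction energy is said only for differences above 1.0 kcal/mol.

Taken in the gas phase, the reaction energy is -27.5 kcal/mol in the cyclopentyl member's case and -25.8 kcal/mol in the 4-methoxyphenyl member's; the two differ by 1.7 kcal/mol, with the cyclopentyl member the lower.

In a conductor-like polarizable continuum model of toluene, -26.8 kcal/mol is computed as the reaction energy of the cyclopentyl member, -24.9 kcal/mol as that of the 4-methoxyphenyl member; the two differ by 1.9 kcal/mol, with the cyclopentyl member the lower.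

Subtracting the cyclopentyl member's reaction energy from the 4-methoxyphenyl member's gives the energy of a formal exchange: the 4-methoxyphenyl member's reaction forwards, the cyclopentyl member's backwards.

The step from the gas phase to the conductor-like model of toluene changes the reaction energy of the cyclopentyl member by +0.7 kcal/mol and that of the 4-methoxyphenyl member by +0.9 kcal/mol; with its sign, the difference is +1.7 kcal/mol before and +1.9 kcal/mol after the change, 0.2 kcal/mol apart.

The count for this class covers 217 pairs built from 172 reactions: the median sizes are 0.5 kcal/mol for the shift of a reaction energy and 0.3 kcal/mol for the change of a difference; in eight pairs out of ten the change stays at 0.5 kcal/mol or less; of 144 pairs with a lower member in the gas phase, that member is still the lower in the conductor-like model of toluene in 137, the other one in none, and the call is too close in 7; this pair is part of that count.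

Looking ahead to the next pair of this class, estimate the difference in the conductor-like model of toluene by the one in the gas phase; eight times out of ten the two lie within 0.5 kcal/mol; the ranking is kept in 137 of 144 ranked pairs; the 0.3 kcal/mol of a difference compares with 0.5 kcal/mol for a reaction energy on its own: larger, though not double; the counts compare one setting with the other and give no verdict on the continuum model.

This pair: a change of 0.2 kcal/mol in the difference, within the 0.5 kcal/mol that covers eight pairs in ten; and the cyclopentyl member keeps the lower reaction energy from the gas phase to the conductor-like model of toluene.

How often such an estimate holds was counted on some computed cases of the class; for further cases it may hold less often.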